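The question is which bonds are made and broken in the step `C[CH3:4].[H]/N=[CH:1]\[N:6](N)N>>[H]/N=[CH:1]\[CH2:4]C.N[NH:6]N`, and how far apart its barriers stand in two kinds of calculation on one set of geometries. What changes in this step is this: a carbon-carbon bond forms, a hydrogen-nitrogen bond forms, a carbon-hydrogen bond breaks and a carbon-nitrogen bond breaks; the class of this step holds steps that start from two molecules, taken from a public data set and computed anew, that share one pattern of such changes with it. Of a structure only the changing bonds, and which of them have an atom in common, decide on membership; 10 non-hydrogen atoms is the largest member's size.

Two bonds have to form, C4-C1 and H4-N6, and two have to break, C4-H4 and N6-C1. One reactant is ethane, two methyl carbons joined to each other; C4 is one of these carbons, and H4 is one of its three hydrogens. In the other reactant, C1 carries one hydrogen, a double bond to an imine nitrogen that bears a hydrogen of its own, and a single bond to N6. Beside C1, N6 carries two amino groups. C4 and H4 belong to ethane, C1 and N6 to the other reactant, so each bond to form joins one molecule to the other, and each bond to break lies inside one molecule. At the saddle point C4, C1, N6 and H4 form a ring of four atoms. The new C4-C1 bond gives C1 an ethyl group, whose C4 now bears two hydrogens. The new H4-N6 bond gives N6 a hydrogen beside its two amino groups, and that product is triazane, three nitrogens in a row.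

Geometries from B3LYP-D3(BJ)/def2-SVP; on them electronic energies in the gas phase, barriers from the separated molecules. Between B3LYP/def2-SVP and B3LYP-D3(BJ)/def2-SVP this step's barrier moves by -6.0 kcal/mol: from 88.0 kcal/mol to 82.0 kcal/mol. Among the 130 steps of its class computed alike the median move is -6.1 kcal/mol; between -7.7 kcal/mol and -4.8 kcal/mol lie eight of ten: this step lies inside that span. For a next step computed alike expect the barrier at B3LYP-D3(BJ)/def2-SVP within 1.6 kcal/mol of its barrier at B3LYP/def2-SVP plus the class's median: it held in eight of ten or more of these steps. Taken as it is, this step's barrier at B3LYP/def2-SVP misses the one at B3LYP-D3(BJ)/def2-SVP by 6.0 kcal/mol; once the median is added the distance is 0.1 kcal/mol (the sum: 81.9 kcal/mol): within the allowance. This step is itself among the 130 steps counted.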